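Question: how high does the barrier of the step below stand at each of four levels of theory, when all four use one set of optimised structures?

The step is `O=[c:4]1[o:6][c:5](-c2ccc(-c3cccc(F)c3)o2)[n:2][s:8]1>>O=[C:4]=[O:6].Fc1cccc(-c2ccc([C:5]#[N+:2][S-:8])o2)c1`. The reactant holds a five-membered ring. C4 carries the exocyclic oxygen and stands between O6 and S8. C5 stands between O6 and N2 and carries a furan ring, and the furan in turn bears a fluorophenyl group. Two ring bonds break, C5-O6 and S8-C4. C4-O6 rises to a double bond, and C4 leaves with both of its oxygens. The furan keeps a chain of C5, N2 and S8, drawn with a triple bond between C5 and N2, a positive charge on N2 and a negative charge on S8. The step drawn here, read from left to right, is a loss of carbon dioxide from a 1,3,4-oxathiazol-2-one to a nitrile sulfide.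

The saddle point and the minima on both sides were optimised at B3LYP-D3(BJ)/def2-SVP in the gas phase, and each other level is a single point on those structures. What does each of these levels do to the barrier? How high does the barrier then stand at each one? And what reaction energy belongs to each? Energies are given in electronic energy at B3LYP-D3(BJ)/def2-SVP in the gas phase, unless something else is named, and a barrier is counted from the reactant at its lowest located minimum.

Start with a change of basis set alone: going from B3LYP-D3(BJ)/def2-SVP to B3LYP-D3(BJ)/6-31G(d)//B3LYP-D3(BJ)/def2-SVP, in electronic energy in the gas phase, moves the barrier, counted from the reactant at its lowest located minimum, by 0.5 kcal/mol, which counts as about the same. Next comes a change of functional and basis set at once: going from B3LYP-D3(BJ)/def2-SVP to M06-2X/6-311+G(d,p)//B3LYP-D3(BJ)/def2-SVP, in electronic energy in the gas phase, raises the barrier, counted from the reactant at its lowest located minimum, by 4.8 kcal/mol. Another such change completes the series: going from B3LYP-D3(BJ)/def2-SVP to PBE0-D3(BJ)/def2-TZVP//B3LYP-D3(BJ)/def2-SVP, in electronic energy in the gas phase, raises the barrier, counted from the reactant at its lowest located minimum, by 7.4 kcal/mol.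

Now the barriers themselves, in the same order, beginning with the level of the geometry. The step has a barrier of 35.2 kcal/mol in electronic energy above the reactant at its lowest located minimum at B3LYP-D3(BJ)/def2-SVP in the gas phase. The first single point gives a barrier of 35.7 kcal/mol in electronic energy above the reactant at its lowest located minimum at B3LYP-D3(BJ)/6-31G(d)//B3LYP-D3(BJ)/def2-SVP in the gas phase. The second places the step at a barrier of 40.0 kcal/mol in electronic energy above the reactant at its lowest located minimum at M06-2X/6-311+G(d,p)//B3LYP-D3(BJ)/def2-SVP in the gas phase. The third yields a barrier of 42.6 kcal/mol in electronic energy above the reactant at its lowest located minimum at PBE0-D3(BJ)/def2-TZVP//B3LYP-D3(BJ)/def2-SVP in the gas phase.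

There remain the two ends of the reaction, the ring on one side, carbon dioxide and the nitrile sulfide on the other. The calculation starts here from a reaction energy in electronic energy between the separate, relaxed molecules of the two sides at B3LYP-D3(BJ)/def2-SVP in the gas phase that comes to 13.2 kcal/mol. The first single point gives a reaction energy in electronic energy between the separate, relaxed molecules of the two sides at B3LYP-D3(BJ)/6-31G(d)//B3LYP-D3(BJ)/def2-SVP in the gas phase that comes to 14.3 kcal/mol. The second yields a reaction energy in electronic energy between the separate, relaxed molecules of the two sides at M06-2X/6-311+G(d,p)//B3LYP-D3(BJ)/def2-SVP in the gas phase that comes to 15.3 kcal/mol. The third closes the series with a reaction energy in electronic energy between the separate, relaxed molecules of the two sides at PBE0-D3(BJ)/def2-TZVP//B3LYP-D3(BJ)/def2-SVP in the gas phase that comes to 20.6 kcal/mol.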